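`C=[N+:2](/C(O)=[C-:3]/C)[CH3:5]`

Two bonds change in this step: C5-N2 breaks and C5-C3 forms. The starting structure `C=[N+:2](/C(O)=[C-:3]/C)[CH3:5]` carries a formal positive charge on N2 and a formal negative charge on C3. N2 holds the methyl group C5 and a methylene group through a double bond, and it is joined to the carbon that bears the hydroxyl group. That same carbon is double-bonded to C3, so N2 and C3 are separated by one atom. The methyl carbon leaves nitrogen and ends up on the neighbouring but one position. In the product `C=[N:2]C(O)=[C:3](C)[CH3:5]` both formal charges are gone, N2 keeps its double bond to the methylene group, and C3 now bears two methyl groups.

For a chemist planning around such a methyl shift, the questions are simple. How high is the saddle point above the starting minimum? What does each level of theory say about that height, when the same structures are used throughout? And what separates the two ends of the path in energy?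

A word on conventions comes before any energy: the level is B3LYP-D3(BJ)/def2-SVP in the gas phase and the energies are given in electronic energy, unless something else is named; a barrier is counted from the minimum at the reactant end of the path. The structures of the saddle point and of the two minima were optimised at that level, and the other levels are single points on those structures.

As for the height of the methyl transfer, keeping the structures of the saddle point and of the minima on both sides as B3LYP-D3(BJ)/def2-SVP gave them, the barrier in electronic energy above the minimum at the reactant end of the path in the gas phase is 43.9 kcal/mol at B3LYP-D3(BJ)/def2-SVP, 48.0 kcal/mol at M06-2X/def2-TZVP and 46.5 kcal/mol at ωB97M-V/def2-TZVP.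

Now the two ends of the path. With the geometry's own level the calculation gives a -65.2 kcal/mol reaction energy in electronic energy between the minima at the two ends of the path at B3LYP-D3(BJ)/def2-SVP in the gas phase. The next level in line yields a -66.3 kcal/mol reaction energy in electronic energy between the minima at the two ends of the path at M06-2X/def2-TZVP//B3LYP-D3(BJ)/def2-SVP in the gas phase. The remaining one comes out with a -66.9 kcal/mol reaction energy in electronic energy between the minima at the two ends of the path at ωB97M-V/def2-TZVP//B3LYP-D3(BJ)/def2-SVP in the gas phase.

What is left is the distance of each single-point barrier from the barrier at the geometry's own level. For this saddle point, in electronic energy in the gas phase, the change from B3LYP-D3(BJ)/def2-SVP to M06-2X/def2-TZVP//B3LYP-D3(BJ)/def2-SVP raises the barrier, counted from the minimum at the reactant end of the path, by 4.1 kcal/mol. Likewise, in electronic energy in the gas phase, the change from B3LYP-D3(BJ)/def2-SVP to ωB97M-V/def2-TZVP//B3LYP-D3(BJ)/def2-SVP raises the barrier, counted from the minimum at the reactant end of the path, by 2.6 kcal/mol.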